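Before any number is trusted, the bonds have to be named. In `C=[C:9]([CH3:4])[C:5](C)(N)[C:7]#[CH:6]` the bond H4-C4 breaks, the bond C5-C9 breaks, and C6-H4 forms. That is all that the drawn structures demand in the way of making and breaking. The rest is a change of bond order. C4-C9 rises to a double bond. C5-C7 rises to a double bond. C6-C7 drops to a double bond from the triple bond of the alkyne. What comes out is a pair of fragments, `C=C=C` and `C=C=C(C)N`, each with two cumulated double bonds.

How are the reacting atoms arranged when all this happens? H4 leaves the methyl carbon C4 and arrives at the terminal alkyne carbon C6. C4 is joined to C9, C9 to C5, C5 to C7, C7 to C6. At the saddle point the reacting atoms form a ring of six atoms, H4 among them.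

What has to be fixed before a barrier means anything? The level, the medium, the kind of energy and the zero. Here barriers are counted from the minimum at the reactant end of the path; unless something else is named they are given in electronic energy, in the gas phase, at B3LYP-D3(BJ)/def2-SVP. The saddle point and the minima on both sides were optimised at that level; every other level named below is a single point on those structures.

How high is the climb at the geometry's own level, and where does the path end? The calculation finds a 58.5 kcal/mol barrier in electronic energy above the minimum at the reactant end of the path at B3LYP-D3(BJ)/def2-SVP in the gas phase. For the two fragments against the starting molecule it finds a reaction energy in electronic energy between the minima at the two ends of the path at B3LYP-D3(BJ)/def2-SVP in the gas phase that comes to 22.7 kcal/mol.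

What remains when the dispersion term is taken away? The result is a 59.1 kcal/mol barrier in electronic energy above the minimum at the reactant end of the path at B3LYP/def2-SVP//B3LYP-D3(BJ)/def2-SVP in the gas phase. Put as a shift, at B3LYP-D3(BJ)/def2-SVP, in electronic energy, the D3(BJ) dispersion term moves the barrier, counted from the minimum at the reactant end of the path, by 0.6 kcal/mol, which counts as about the same. The end of the path then shows a reaction energy in electronic energy between the minima at the two ends of the path at B3LYP/def2-SVP//B3LYP-D3(BJ)/def2-SVP in the gas phase that comes to 19.9 kcal/mol.

What does a different level with a different basis set say of the same saddle point? Next comes a 67.6 kcal/mol barrier in electronic energy above the minimum at the reactant end of the path at M06-2X/def2-TZVP//B3LYP-D3(BJ)/def2-SVP in the gas phase. As for the shift, set against B3LYP-D3(BJ)/def2-SVP, M06-2X/def2-TZVP//B3LYP-D3(BJ)/def2-SVP raises the barrier, counted from the minimum at the reactant end of the path, by 9.1 kcal/mol, both in electronic energy in the gas phase. Beside it stands a reaction energy in electronic energy between the minima at the two ends of the path at M06-2X/def2-TZVP//B3LYP-D3(BJ)/def2-SVP in the gas phase that comes to 26.8 kcal/mol.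

One level is still to be asked. Its answer for the two ends of the path is a reaction energy in electronic energy between the minima at the two ends of the path at ωB97M-V/def2-TZVP//B3LYP-D3(BJ)/def2-SVP in the gas phase that comes to 27.5 kcal/mol. For the climb it yields a 69.1 kcal/mol barrier in electronic energy above the minimum at the reactant end of the path at ωB97M-V/def2-TZVP//B3LYP-D3(BJ)/def2-SVP in the gas phase. How does that stand against the starting value? Set against B3LYP-D3(BJ)/def2-SVP, ωB97M-V/def2-TZVP//B3LYP-D3(BJ)/def2-SVP raises the barrier, counted from the minimum at the reactant end of the path, by 10.6 kcal/mol, both in electronic energy in the gas phase.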